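`C[CH:7]=[CH2:3].C[C:6](=[O:4])[O:9][OH:8]>>C[C@@H:7]1[CH2:3][O:8]1.C[C:6]([OH:4])=[O:9]`

An alkene bearing a methyl group meets a peroxy acid; as drawn, a three-membered ring with one oxygen and a carboxylic acid come out. C3-O8, C7-O8 and H8-O4 form, while O8-H8 and O8-O9 break. Of the oxygen-oxygen bond of the peroxy group, the bond from its outer oxygen to hydrogen, and the new bonds to the alkene carbons and the carbonyl oxygen, which has come furthest at the transition state?

As to names, partner A is `[CH2:3]=[CH:7]C`, which bears C3 and C7, and partner B is `C[C:6](=[O:4])[O:9][OH:8]`, which bears O4, H8, C6, O8 and O9. For the alkene and the peroxy acid, at either end of the path the molecules lie side by side in one complex.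

Reactant end of the path, transition state, product end: in that order, the Wiberg orders (IAO basis, at B3LYP-D3(BJ)/def2-SVP) of the bonds that change: C3-O8 0.01, 0.34, 0.93; C7-O8 0.01, 0.30, 0.91; H8-O4 0.05, 0.17, 0.73; O8-H8 0.78, 0.69, 0.12; O8-O9 0.97, 0.51, 0.00; O9-C6 1.10, 1.34, 1.76; C3-C7 1.95, 1.51, 1.00; C6-O4 1.75, 1.56, 1.13.

O8-O9 joins the hydroxyl oxygen of the peroxy group to the oxygen bound to the acyl carbon, and O8-H8 is the bond to hydrogen of that hydroxyl oxygen. By the computed orders, at the transition state O8-O9, which breaks, has gone through 48% of its change in bond order, the most among the bonds that form or break, and O8-H8, which breaks, through 13%, the least.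

The peroxy acid holds both of the bonds that break, the alkene none. In the calculation, to reach its shape at the transition state partner B needs 28.5 kcal/mol of electronic energy and partner A 1.2 kcal/mol at B3LYP-D3(BJ)/def2-SVP in the gas phase: the larger part of the distortion is partner B's. Against the distortion of the alkene and the peroxy acid stands an electronic interaction energy of -16.4 kcal/mol between the two distorted partners at the transition state at B3LYP-D3(BJ)/def2-SVP in the gas phase.

In e, and once more in the order reactant end of the path, transition state, product end, the named atoms bear these IAO charges, at B3LYP-D3(BJ)/def2-SVP: C3 -0.31, -0.20, -0.07; C7 -0.11, -0.01, 0.09; O8 -0.33, -0.36, -0.39; H8 0.35, 0.34, 0.34; O9 -0.16, -0.35, -0.48; C6 0.52, 0.52, 0.53; O4 -0.45, -0.52, -0.49.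

O9 is the peroxy oxygen that stays on the acyl carbon C6 and is drawn as the carbonyl oxygen of the acid product. Here on the way to the transition state O9 has become more negative by 0.19 e: the largest such shift among the named atoms.

C3 is the methylene end of the alkene and C7 its neighbour, which bears the methyl group. On the alkene side, among the named atoms C3 and C7 have become more positive on the way to the transition state, by 0.11 e and 0.10 e, more than any other.

Added up over the changing bonds that end at one atom, the Wiberg orders at the reactant end of the path, at the transition state and at the product end come to: O9 (O8-O9 and O9-C6): 2.07, 1.85, 1.76, at the transition state neither lowest nor highest by as much as 0.10; C3 (C3-O8 and C3-C7): 1.96, 1.85, 1.93, at the transition state neither lowest nor highest by as much as 0.10; C7 (C7-O8 and C3-C7): 1.96, 1.81, 1.91, lowest at the transition state.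

For the passage of O8 from the peroxy acid to the alkene the calculation finds a barrier in electronic energy above the separated molecules at ωB97M-V/def2-TZVP//B3LYP-D3(BJ)/def2-SVP in the gas phase that comes to 24.0 kcal/mol.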